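Here is today's case, so keep your eye on the labels: `COC(=O)OC[C@@:4]1([Cl:6])[N:1]=[N:7]1>>COC(=O)OC[C:4][Cl:6].[N:1]#[N:7]`. Take the left-hand structure first. It holds a three-membered ring. The atoms of that ring are C4, N1 and N7, and N1 and N7 are joined to each other by a double bond. What sits on C4? How many bonds does it have? Four: two into the ring, one to the chlorine Cl6 and one to a methylene group. That methylene leads through an oxygen to a carbonate group, whose carbon carries a doubly bonded oxygen and a second oxygen with a methyl group on it. So C4 bears no hydrogen, and the carbonate side chain stands one atom away from it.

The step drawn here, read from left to right, is a loss of dinitrogen from a diazirine to a carbene.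

Now read the right-hand side against the left. What has to go? C4-N1 breaks and C4-N7 breaks, so two bonds break and none forms. C4 keeps Cl6 and the methylene group, and the side chain is drawn alike on both sides. N1 and N7 leave as a molecule of their own, drawn with a triple bond between them.

So much for the drawing; let us walk the path. The level is B3LYP-D3(BJ)/def2-SVP in the gas phase and the energies are given in electronic energy, unless something else is named; a barrier is counted from the minimum at the reactant end of the path. Also, bond orders are Wiberg bond orders in the IAO basis.

Look at the two bonds from C4 to the ring nitrogens, C4-N1 and C4-N7. At 26% of the stretch of the path in which the bonds change the electronic energy at B3LYP-D3(BJ)/def2-SVP in the gas phase is 29.9 kcal/mol above the minimum at the reactant end of the path, with C4-N1 at 1.92 Å (bond order 0.64), C4-N7 at 1.66 Å (0.77).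

Where does the transition state lie? The transition state comes at 36% of the stretch of the path in which the bonds change.

How far have the bond changes come there? Judged by how far the bond changes have come at the transition state, 42% on average (under 40% early, over 60% late), the transition state is central; the per cent of the stretch says where it lies on the way, which is another measure.

And how high is that saddle point? The calculation gives a barrier in electronic energy above the minimum at the reactant end of the path at B3LYP-D3(BJ)/def2-SVP in the gas phase that comes to 31.7 kcal/mol. Beside it stands a barrier in electronic energy above the minimum at the reactant end of the path at ωB97M-V/def2-TZVP//B3LYP-D3(BJ)/def2-SVP in the gas phase that comes to 31.5 kcal/mol.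

The path has a single stage.

Now turn once more to C4-N1 and C4-N7, this time at the close of the stretch. At 99% of the stretch of the path in which the bonds change the electronic energy at B3LYP-D3(BJ)/def2-SVP in the gas phase is 14.5 kcal/mol above the minimum at the reactant end of the path, with C4-N1 at 2.76 Å (bond order 0.04), C4-N7 at 2.52 Å (0.06). The point at 99% of that stretch is not the path's end: its energy stands 6.3 kcal/mol above the minimum at the product end of the path. The step carries a reaction energy of 8.2 kcal/mol in electronic energy between the minima at the two ends of the path at B3LYP-D3(BJ)/def2-SVP in the gas phase.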